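`Fc1cc(F)cc([C:1]2=[CH:7][C@@H:4]3O[C@H:5]2[CH:3]=[CH:9]3)c1`

The question is how far along its path the saddle point of this step lies, and where that places the step among others of its class.

As drawn, a phenyl ring carrying two fluorine atoms, each meta to the point of attachment, sits on C1, and a single hydrogen sits on its double-bond partner C7, in the reaction `Fc1cc(F)cc([C:1]2=[CH:7][C@@H:4]3O[C@H:5]2[CH:3]=[CH:9]3)c1>>Fc1cc(F)cc([C:1]#[CH:7])c1.o1[cH:4][cH:9][cH:3][cH:5]1`.

The step drawn here, read from left to right, is a retro-Diels-Alder loss of an alkyne from a 7-oxanorbornadiene to a furan.

The reactant has a carbon skeleton with a six-membered ring, spanned by one oxygen atom. C4 and C5 are the two bridgehead carbons: each carries one hydrogen, and each is bonded to that oxygen atom. C3 and C9 each carry one hydrogen and share the second carbon-carbon double bond of the reactant. C9 is bonded to C4 and C3 to C5, while C7 is bonded to C4 and C1 to C5. C4 and C5 are therefore linked by three routes: through the oxygen atom, through C7 and C1, and through C9 and C3. Apart from the aryl ring and the oxygen atom, the six carbon atoms C1, C3, C4, C5, C7 and C9 carry hydrogen alone. C7 carries hydrogen and C1 carries the aryl ring, so the two breaking bonds are unlike as drawn.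

Two bonds break and none forms. C4-C7 breaks, and C5-C1 breaks; both are carbon-carbon single bonds in the reactant. The pair C1 and C7 leaves as the terminal alkyne `[CH:7]#[C:1]c1cc(F)cc(F)c1`: C1-C7 rises to a triple bond, with the aryl ring still on C1 and the hydrogen still on C7. The other four carbon atoms and the oxygen atom stay behind as the furan `[cH:3]1[cH:9][cH:4]o[cH:5]1`. C4-C9 rises to a double bond, C3-C5 rises to a double bond, and C9-C3 drops to a single bond. The furan is a five-membered ring of four carbon atoms and one oxygen atom. The oxygen atom keeps both of its bonds to carbon, and one molecule gives two.

Energies are electronic, at B3LYP-D3(BJ)/def2-SVP in the gas phase, counted from the minimum at the reactant end of the path; how far a bond has come means the share made of its change in Wiberg bond order between the path's two ends. This step's barrier is 35.0 kcal/mol and its reaction energy +7.0 kcal/mol. The saddle point in numbers: C4-C7 1.93 Å (bond order 0.52) and C5-C1 2.39 Å (bond order 0.28). At the saddle point the two breaking bonds have come 59% of their way on the mean; its class, 90 steps computed alike, has a median of 60%, with eight of ten from 59% to 62%: this step lies at the lower edge of that span. Up to a reaction energy of +11.2 kcal/mol, their median, these steps make up the less uphill half, with saddle points at a median of 60%; the other half at 61%: in this class the two halves do not part clearly; this step is of the less uphill half. Three classes, computed alike and ordered by their median reaction energies, each with that median and, behind it, the median of how far the bonds have come at its saddle points: an intramolecular Diels-Alder reaction, 166 steps: -36.3 kcal/mol, 35%; a 6 pi electrocyclic ring closure, 174 steps: -22.7 kcal/mol, 40%; this step's class, 90 steps: +11.2 kcal/mol, 60%.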